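Read off the drawing, `o1cc(/C=C/C(/[CH:8]=[CH:3]/c2ncoc2)=O)nc1.[CH:5]1[CH:9]=[CH:1]C[CH:6]=1.c1c(C(F)(F)F)cc(C(F)(F)F)cc1NC(NC1CCCCC1)=S>>c1ocnc1[C@H:3]1[C@@H:8]([C@H:1]2C[C@@H:6]1[CH:5]=[CH:9]2)C(=O)/C=C/c1ncoc1.C1CCC(CC1)NC(Nc1cc(C(F)(F)F)cc(c1)C(F)(F)F)=S` sets a carbonyl group on C8 and an oxazolyl ring on C3. The carbonyl carbon bears a second alkene on its other side, and that alkene appears unchanged in the product. In the cyclopentadiene, C6 and C1 are each joined to the methylene carbon, while C5 and C9 lie between them. The aryl cyclohexyl thiourea is drawn unchanged on both sides of the arrow. C3-C6 and C8-C1 form. C8-C3 becomes a single bond, as do C6-C5 and C9-C1, and C5-C9 becomes a double bond. In the product the methylene carbon bridges C6 and C1.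

The reaction is a Diels-Alder reaction of an unsaturated carbonyl compound with a thiourea beside it.

The forecaster was shown the structures, the bonds that change, the method and what was asked, but no number. The forecaster reasoned that the thiourea would hold the carbonyl oxygen and make the reacting alkene a stronger acceptor. It reasoned that the carbonyl group would polarize that alkene and make C3 the main electrophilic site. The oxazolyl ring on C3 might offset that polarization slightly, but the forecaster judged that the carbonyl group would dominate. The forecaster therefore expected C3-C6 to be the shorter of the two forming bonds at the transition state and C8-C1 the longer. The cyclopentadiene should be a very reactive partner. The forecaster thought that substitution at C3 would raise the barrier through lost conjugation, and that the thiourea would lower it. The forecaster judged that these effects would balance at a single figure for the barrier. Both geometries and energies stem from OrbMol v2, which is a neural network potential. The potential was fitted to ωB97M-V/def2-TZVPD. Geometries and energies both include a correction from a small network taught on similar steps at the potential's target DFT level.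

The optimised transition state has 2.12 Å for C3-C6 and 2.30 Å for C8-C1 in the transition state. The forecast of 2.08 Å for C3-C6 was 0.04 Å too short. At the carbonyl side of the alkene, the guess of 2.50 Å for C8-C1 was 0.20 Å too long.

The bond orders are of Wiberg's kind, from GFN2-xTB. The two forming bonds appear with C3-C6 with a bond order of 0.37 in the transition structure and C8-C1 with a bond order of 0.25. The reacting alkene of the substrate has C8-C3 with a bond order of 1.40. Within the cyclopentadiene the same picture shows C6-C5 with a bond order of 1.43, C5-C9 with a bond order of 1.40 and C9-C1 with a bond order of 1.48. The product has C3-C6 of length 1.57 Å in the path's last minimum and a C8-C1 distance of 1.57 Å in the path's last minimum.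

Barriers count from the starting minimum, in gas-phase electronic energy; at the start of the path the molecules form a single complex. For this step the computation yields a barrier that comes to 17.3 kcal/mol. The blind forecast of 15.0 kcal/mol for the barrier came out 2.3 kcal/mol too low. The step as a whole has an energy of reaction of -20.9 kcal/mol from start to end of the path, where the products stay together as one complex. The barrier is counted from a single arrangement and conformer of the partners, and a lower one is not ruled out. The drawing leaves out a hydrogen bond from a hydrogen on nitrogen of the aryl cyclohexyl thiourea to a carbonyl oxygen, present at all three points. A hydrogen bond that is not drawn joins another hydrogen on nitrogen of the aryl cyclohexyl thiourea to a carbonyl oxygen at all three points. The carbonyl group on the alkene lies under the diene (endo), and the other approach is not told here.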